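`[N-:7]=[N+:3]=[O:6].COC[CH:4]=[C:9](C)C>>COC[C@@H:4]1[O:6][N:3]=[N:7][C:9]1(C)C`

`[N-:7]=[N+:3]=[O:6].CC(C)O[CH:4]=[C:9](C)C>>CC(C)O[C@H:4]1[O:6][N:3]=[N:7][C:9]1(C)C`

Each of the two reactions drawn here, read from left to right, is a 1,3-dipolar cycloaddition of nitrous oxide to an alkene.

Nitrous oxide is the same molecule in both reactions: a chain of three atoms with N7 at one end, N3 in the middle and O6 at the other end. N3 carries the formal plus charge and N7 the formal minus charge. The alkene also has one constant end, C9, which bears two methyl groups and is double-bonded to C4. C4 bears one hydrogen. In the methoxymethyl member and the isopropoxy member alike, O6-C4 forms at one end of the chain and N7-C9 forms at the other. C4-C9 drops to a single bond, O6-N3 drops to a single bond, and the drawing shows no bond breaking outright. The one group that is changed stands directly on C4, an atom that gains a bond. In the methoxymethyl member, C4 carries a methylene, then an oxygen, then a methyl group. In the isopropoxy member, C4 carries an oxygen directly, and that oxygen carries an isopropyl group. Each product is a five-membered ring of O6, N3, N7, C9 and C4, with a double bond between N3 and N7. C9 keeps its two methyl groups, and C4 keeps its hydrogen and the changed group.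

The zero of both barriers is the separated molecules; every barrier below is an electronic energy in the gas phase; a gap is called only where it is larger than 1.0 kcal/mol; one set of geometries, from B3LYP-D3(BJ)/def2-SVP, serves both levels.

The barriers at B3LYP-D3(BJ)/def2-SVP are 23.5 kcal/mol for the methoxymethyl member and 19.5 kcal/mol for the isopropoxy member: the two lie 4.0 kcal/mol apart, and the isopropoxy member has the lower barrier.

At B3LYP-D3(BJ)/def2-TZVP, the methoxymethyl member has a barrier of 27.5 kcal/mol and the isopropoxy member one of 22.8 kcal/mol, a gap of 4.7 kcal/mol with the isopropoxy member as the lower.

Between B3LYP-D3(BJ)/def2-SVP and B3LYP-D3(BJ)/def2-TZVP the two barriers move by +4.0 kcal/mol (the methoxymethyl member) and +3.3 kcal/mol (the isopropoxy member); the gap between the two, counted as the isopropoxy member's barrier less the methoxymethyl member's, changes from -4.0 kcal/mol to -4.7 kcal/mol, by 0.7 kcal/mol.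

Among 214 counted pairs that 201 reactions of the class form, barriers move by 3.3 kcal/mol in the median, gaps by 0.2 kcal/mol, each taken without its sign; in eight of ten pairs the gap moves by 0.5 kcal/mol at most; where the gap is called at B3LYP-D3(BJ)/def2-SVP, in 120 pairs, the order holds at B3LYP-D3(BJ)/def2-TZVP in 111, turns in none and is too close to call in 9; this pair is among those counted.

As for a further pair of this class, take the gap at B3LYP-D3(BJ)/def2-SVP as the estimate of the gap at B3LYP-D3(BJ)/def2-TZVP, usually to within 0.5 kcal/mol; against a gap's 0.2 kcal/mol, a barrier's own median move is 3.3 kcal/mol: twice as much or more; these numbers are on the change of level alone, not on how true either level is.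

The gap of this pair moves by 0.7 kcal/mol, which lies beyond the 0.5 kcal/mol that covers eight cases of ten; and the order stands: the lower barrier is the isopropoxy member's at B3LYP-D3(BJ)/def2-SVP and at B3LYP-D3(BJ)/def2-TZVP.

How often such an estimate holds was counted on some computed cases of the class; for further cases it may hold less often.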